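`O=C1CC[N+:2](=[CH2:4])[N-:1]1.CC[C:3](C)=[CH2:8]`

C4-C8 and N1-C3 are the two bonds to form in `O=C1CC[N+:2](=[CH2:4])[N-:1]1.CC[C:3](C)=[CH2:8]>>CC[C@:3]1(C)[N:1]2C(=O)CC[N:2]2[CH2:4][CH2:8]1`; C4-N2 drops to a single bond, and C8-C3 drops to a single bond.

The step drawn here, read from left to right, is a 1,3-dipolar cycloaddition of an azomethine imine to an alkene.

The first reactant is a five-membered ring built from a carbonyl carbon, two methylene groups and two nitrogens. Ring nitrogen N2 carries the formal plus charge and is joined by a double bond to C4, a methylene outside the ring. Its neighbour N1 carries the formal minus charge and is bonded to the carbonyl carbon. The second reactant is a terminal alkene: C8 is the methylene end, and C3, at the other end of the double bond, bears one methyl and one ethyl group. The product is a single neutral molecule, a bicycle of two five-membered rings that share a nitrogen-nitrogen bond. The new ring runs N1, N2, C4, C8, C3 and back to N1. In the product, N1 has three neighbours: N2, the carbonyl carbon and C3. N2 also has three: N1, C4 and a ring methylene. C3 now bears four different groups, namely N1, C8, the methyl and the ethyl, and the product is drawn with one defined configuration at that centre.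

The two levels differ in how the energy is computed, not in the structures: the geometries are those of B3LYP-D3(BJ)/def2-SVP; all energies are electronic energies in the gas phase; a reaction energy is the difference between the separate, relaxed molecules of the two sides. This step's reaction energy is -43.5 kcal/mol at M06-2X/def2-TZVP and -47.0 kcal/mol at ωB97M-V/def2-TZVP; the shift is -3.5 kcal/mol. Among the 494 steps counted for this class, shifts run from -3.5 kcal/mol to -2.4 kcal/mol in eight cases of ten, with a median of -2.9 kcal/mol; this step, one of those counted, lies at the lower end of that span. As to a further step of the class, the reaction energy at ωB97M-V/def2-TZVP is estimated as the one at M06-2X/def2-TZVP less 2.9 kcal/mol, allowing 0.6 kcal/mol, that span's farthest reach from its median; what the margin covers is the shift's spread among the counted steps, not the error of either level. This step by the rule: -43.5 kcal/mol less 2.9 kcal/mol comes to -46.4 kcal/mol; the calculation at ωB97M-V/def2-TZVP has -47.0 kcal/mol, a gap of 0.6 kcal/mol, inside the margin; the rule aside, 3.5 kcal/mol separates the value at M06-2X/def2-TZVP from the value at ωB97M-V/def2-TZVP.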